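`C[C:2]#[N+:4][CH2-:8].C/[CH:7]=[CH:6]/C=O>>C[C:2]1=[N:4][CH2:8][C@@H:7](C)[C@@H:6]1C=O`

`[CH:2]#[N+:4][CH2-:8].C/[CH:7]=[CH:6]/C=O>>C[C@@H:7]1[CH2:8][N:4]=[CH:2][C@H:6]1C=O`

Taken from left to right as drawn, the one reaction is a 1,3-dipolar cycloaddition of a nitrile ylide to an alkene and so is the other.

Both reactions have the same alkene on the left-hand side, with the double bond C6-C7, the aldehyde group on C6 and a methyl group on C7. Beside it stands in each case a nitrile ylide, with a methylene end at C8, a positive formal charge on N4 and a carbon-nitrogen triple bond. The right-hand side of each reaction is a single molecule with a five-membered ring. The bonds C2-C6 and C8-C7 are new there, and C6-C7 drops to a single bond. The triple bond of the ylide is a double bond in the ring, and the formal charges on N4 and C8 are gone. The one changed group is the one on C2: a methyl group in the methyl member, a hydrogen atom in the hydrogen member. On both sides of each reaction, it sits directly on C2, an atom that gains a new bond.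

A difference of 1.0 kcal/mol or less is too close to call; above that, the lower reaction energy is the more negative or less positive one; the level B3LYP-D3(BJ)/def2-SVP and the gas phase are common to the four reaction energies; reactants and products keep the structures optimised at B3LYP-D3(BJ)/def2-SVP, where their harmonic frequencies are computed as well; for both members the reaction energy is taken between the separate, relaxed molecules of the two sides, right-hand side less left-hand side; the conditions behind a free energy are an ideal gas at 1 atm for each molecule, and 298.15 K; two molecules end as one in both reactions: translation and rotation are given up for vibration, a loss of entropy that the free energy counts and the electronic energy does not.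

The methyl member has a reaction energy of -65.8 kcal/mol in electronic energy, the hydrogen member one of -64.0 kcal/mol: a difference of 1.8 kcal/mol, and the methyl member lies lower.

For the reaction energy in free energy the calculation returns -47.1 kcal/mol for the methyl member and -45.3 kcal/mol for the hydrogen member; the methyl member's reaction energy is the lower of the two, by 1.8 kcal/mol.

Run the hydrogen member's reaction forwards and the methyl member's backwards, on paper: the energy of that exchange is the hydrogen member's reaction energy less the methyl member's.

The shifts from electronic energy to free energy are +18.7 kcal/mol (the methyl member) and +18.7 kcal/mol (the hydrogen member): the difference stays at +1.8 kcal/mol, the same to the tenth.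

Within the class (149 counted pairs from 176 reactions), by size, reaction energies shift by 19.3 kcal/mol in the median and differences change by 0.6 kcal/mol; eight in ten differences change by no more than 1.0 kcal/mol; 115 pairs can be ranked in electronic energy, and in free energy the ranking is unchanged in 103, reversed in none and lost, as too close, in 12; this pair was itself counted.

Looking ahead to the next pair of this class, take the difference as it stands in electronic energy and use that value in free energy: eight pairs out of ten stay within 1.0 kcal/mol; in 103 of the 115 ranked pairs the lower member stays the same; for a single reaction energy the median shift is 19.3 kcal/mol, two times the difference's 0.6 kcal/mol or more; what is measured is the change of the kind of energy, not the error of the harmonic treatment.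

The rule holds exactly here: the difference is the same to the tenth at both settings; and the methyl member keeps the lower reaction energy from electronic energy to free energy.

How often such an estimate holds was counted on some computed cases of the class; for further cases it may hold less often.

On the same geometries the more reliable ωB97M-V/def2-TZVP gives electronic reaction energies of -73.1 kcal/mol for the methyl member and -70.7 kcal/mol for the hydrogen member.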